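The labels in `C[N+:5](C)(C)[N-:1][C:7](=[O:6])[c:9]1cccc([N+](=O)[O-])c1>>C[N:5](C)C.O=[N+]([O-])c1ccc[c:9]([N:1]=[C:7]=[O:6])c1` name the bonds at issue: C9-N1 forms, while C9-C7 and N1-N5 break. In the reactant the ring carbon C9 is bonded to the acyl carbon C7, which carries O6 and N1, and N1 is bonded to N5, the nitrogen that bears three methyl groups. As drawn, N5 has a formal positive charge and N1 a formal negative one; the product side has neither charge on these atoms. Two molecules stand on the right: the amine with N5, and the ring now attached through N1 to C7, where C7-N1 rises to a double bond. The nitro group on the ring appears unchanged on both sides. The step drawn here, read from left to right, is a Curtius-type rearrangement of an N-acyl aminimide, the carbon group passing from the acyl carbon to nitrogen as the tertiary amine leaves.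

The saddle point and the minima on both sides were optimised at B3LYP-D3(BJ)/def2-SVP, and each other level in this discussion is a single point on those geometries. Two questions stay open. How high does the saddle point stand above the reactant at each level, and what does the reaction energy come to? How far do those numbers differ from level to level?

The level is B3LYP-D3(BJ)/def2-SVP in the gas phase and the energies are given in electronic energy, unless something else is named; a barrier is counted from the reactant at its lowest located minimum. For the optimised saddle point the calculation gives a barrier in electronic energy above the reactant at its lowest located minimum at B3LYP-D3(BJ)/def2-SVP in the gas phase that comes to 38.0 kcal/mol. The first single point yields a barrier in electronic energy above the reactant at its lowest located minimum at B3LYP-D3(BJ)/def2-TZVP//B3LYP-D3(BJ)/def2-SVP in the gas phase that comes to 34.8 kcal/mol. A further pair of single points comes out with a barrier in electronic energy above the reactant at its lowest located minimum at ωB97X-D/def2-SVP//B3LYP-D3(BJ)/def2-SVP in the gas phase that comes to 43.3 kcal/mol and a barrier in electronic energy above the reactant at its lowest located minimum at ωB97X-D/def2-TZVP//B3LYP-D3(BJ)/def2-SVP in the gas phase that comes to 39.7 kcal/mol. The remaining single point returns a barrier in electronic energy above the reactant at its lowest located minimum at M06-2X/6-311+G(d,p)//B3LYP-D3(BJ)/def2-SVP in the gas phase that comes to 42.5 kcal/mol.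

Next comes the balance between the reactant and the two products. The computed starting value is a reaction energy of -15.2 kcal/mol in electronic energy between the separate, relaxed molecules of the two sides at B3LYP-D3(BJ)/def2-SVP in the gas phase. The first single point returns a reaction energy of -17.1 kcal/mol in electronic energy between the separate, relaxed molecules of the two sides at B3LYP-D3(BJ)/def2-TZVP//B3LYP-D3(BJ)/def2-SVP in the gas phase. The pair already met among the barriers comes out with a reaction energy of -14.3 kcal/mol in electronic energy between the separate, relaxed molecules of the two sides at ωB97X-D/def2-SVP//B3LYP-D3(BJ)/def2-SVP in the gas phase and a reaction energy of -16.2 kcal/mol in electronic energy between the separate, relaxed molecules of the two sides at ωB97X-D/def2-TZVP//B3LYP-D3(BJ)/def2-SVP in the gas phase. The remaining single point has a reaction energy of -10.8 kcal/mol in electronic energy between the separate, relaxed molecules of the two sides at M06-2X/6-311+G(d,p)//B3LYP-D3(BJ)/def2-SVP in the gas phase.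

Each single point can now be set against the level of the optimisation, in the same order. To begin with, in electronic energy in the gas phase, the change from B3LYP-D3(BJ)/def2-SVP to B3LYP-D3(BJ)/def2-TZVP//B3LYP-D3(BJ)/def2-SVP lowers the barrier, counted from the reactant at its lowest located minimum, by 3.2 kcal/mol. For the next level in the series, in electronic energy in the gas phase, the change from B3LYP-D3(BJ)/def2-SVP to ωB97X-D/def2-SVP//B3LYP-D3(BJ)/def2-SVP raises the barrier, counted from the reactant at its lowest located minimum, by 5.3 kcal/mol. Third in the series, in electronic energy in the gas phase, the change from B3LYP-D3(BJ)/def2-SVP to ωB97X-D/def2-TZVP//B3LYP-D3(BJ)/def2-SVP raises the barrier, counted from the reactant at its lowest located minimum, by 1.7 kcal/mol. Finally, in electronic energy in the gas phase, the change from B3LYP-D3(BJ)/def2-SVP to M06-2X/6-311+G(d,p)//B3LYP-D3(BJ)/def2-SVP raises the barrier, counted from the reactant at its lowest located minimum, by 4.5 kcal/mol.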